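Read the groups on the reacting atoms off this drawing with me: `C#CC(C)(O)C[CH2:6][N+:3]#[C-:2]>>C#CC(C)(O)C[CH2:6][C:2]#[N:3]`. The steps classed with this one are steps that start from one molecule, taken from a public data set and computed anew; they share one pattern of bonds with it: a carbon-carbon bond forms and a carbon-nitrogen bond breaks. The class takes in which changing bonds share an atom and leaves out all else in a structure; in size the members go up to 10 non-hydrogen atoms. What are you looking at? The reactant is an open-chain isocyanide, and the product is the nitrile made of the same atoms. What do you see at C6? It is a methylene carbon with two hydrogens, joined on one side to a second methylene group and on the other to N3. And N3? It is the inner atom of the isocyano group: it carries a formal positive charge and is triple-bonded to C2. C2 is the terminal carbon of that group, carries a formal negative charge and has N3 as its sole neighbour. The second methylene group leads on to a carbon that bears a hydroxyl group, a methyl group and an ethynyl group. Which bonds change? C6-N3 breaks and C6-C2 forms, and C6 is the atom they share. What is new in the product? C6 now bears C2 in place of N3, which gives a cyano group with C2 as its inner atom and N3 as its terminal nitrogen, and neither atom carries a formal charge. On geometries from B3LYP-D3(BJ)/def2-SVP throughout: electronic energies in the gas phase, with barriers from the minimum at the reactant end of the path. The barrier of this step: 41.6 kcal/mol at B3LYP/def2-SVP; 41.5 kcal/mol at B3LYP-D3(BJ)/def2-SVP; the move, -0.1 kcal/mol. For that change the class's median is +0.3 kcal/mol over 155 steps computed alike; eight of ten lie between -0.3 kcal/mol and +0.8 kcal/mol; this step lies inside that span. The class's median move is small, +0.3 kcal/mol, so it is the allowance that counts; the barrier at B3LYP-D3(BJ)/def2-SVP of a next step computed alike is estimated by its barrier at B3LYP/def2-SVP with the class's median added, give or take 0.6 kcal/mol: of the steps counted, eight of ten or more bear that out. Taken as it is, this step's barrier at B3LYP/def2-SVP misses the one at B3LYP-D3(BJ)/def2-SVP by 0.1 kcal/mol; with the median added the sum reads 41.9 kcal/mol and misses by 0.4 kcal/mol: within the allowance; on this step the median added makes the miss larger, not smaller. The 155 steps counted include this step.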